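We begin with the ring of atoms in which the bonds change, and we put the whole step on the board: `CO[C:3](=[CH2:8])[O:2][CH2:7]/[CH:6]=[CH:4]/c1ccccc1F>>CO[C:3]([CH2:8][C@@H:4](c1ccccc1F)[CH:6]=[CH2:7])=[O:2]`. At the saddle point the reacting atoms C8, C3, O2, C7, C6 and C4 form a ring of six atoms, in a chair. The step drawn here, read from left to right, is a Claisen-type [3,3]-sigmatropic rearrangement of an allyl vinyl or allyl aryl ether, sulfide or amine.

Let us walk round the reactant as drawn. C3 carries a methoxy group, a double bond to the methylene end C8, and O2. O2 is bonded to C7, C7 to C6, and C6 is doubly bonded to C4. C4 bears a benzene ring, and the fluorine stands on the ring carbon next to the point of attachment.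

Now we read across to the product. C8-C4 forms and O2-C7 breaks. C3-O2 rises to a double bond, which gives the ester group, and C8-C3 drops to a single bond. C7-C6 rises to a double bond, which gives the vinyl group, and C6-C4 drops to a single bond. In the product C4 carries the benzene ring, the vinyl group, C8 and a hydrogen.

Some questions stand open on the board. What barrier does the calculation find for this step, and what reaction energy? How far do those two numbers differ from one level to another?

The saddle point and the minima on both sides are optimised at B3LYP-D3(BJ)/def2-SVP, and every other level here is a single point on those geometries. Unless something else is named, barriers are counted from the reactant at its lowest located minimum and given in electronic energy, in the gas phase, at B3LYP-D3(BJ)/def2-SVP. The calculation gives a barrier that comes to 19.3 kcal/mol in electronic energy above the reactant at its lowest located minimum at B3LYP-D3(BJ)/def2-SVP in the gas phase. For the whole step it finds a reaction energy that comes to -30.9 kcal/mol in electronic energy between the reactant and the product, each at its lowest located minimum at B3LYP-D3(BJ)/def2-SVP in the gas phase.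

Now the other levels, one at a time, and we begin by changing the basis set alone. This single point yields a barrier that comes to 17.6 kcal/mol in electronic energy above the reactant at its lowest located minimum at B3LYP-D3(BJ)/def2-TZVP//B3LYP-D3(BJ)/def2-SVP in the gas phase. Beside it we write a reaction energy that comes to -30.5 kcal/mol in electronic energy between the reactant and the product, each at its lowest located minimum at B3LYP-D3(BJ)/def2-TZVP//B3LYP-D3(BJ)/def2-SVP in the gas phase. Going from B3LYP-D3(BJ)/def2-SVP to B3LYP-D3(BJ)/def2-TZVP//B3LYP-D3(BJ)/def2-SVP, in electronic energy in the gas phase, lowers the barrier, counted from the reactant at its lowest located minimum, by 1.7 kcal/mol.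

Next we keep that basis set and change the functional. Here we have a barrier that comes to 25.9 kcal/mol in electronic energy above the reactant at its lowest located minimum at M06-2X/def2-TZVP//B3LYP-D3(BJ)/def2-SVP in the gas phase. The step as a whole carries a reaction energy that comes to -29.7 kcal/mol in electronic energy between the reactant and the product, each at its lowest located minimum at M06-2X/def2-TZVP//B3LYP-D3(BJ)/def2-SVP in the gas phase. Going from B3LYP-D3(BJ)/def2-SVP to M06-2X/def2-TZVP//B3LYP-D3(BJ)/def2-SVP, in electronic energy in the gas phase, raises the barrier, counted from the reactant at its lowest located minimum, by 6.6 kcal/mol.

We return to the basis set of the geometry's own level and change the functional alone. This time the calculation arrives at a barrier that comes to 22.6 kcal/mol in electronic energy above the reactant at its lowest located minimum at PBE0-D3(BJ)/def2-SVP//B3LYP-D3(BJ)/def2-SVP in the gas phase. Next to that stands a reaction energy that comes to -31.9 kcal/mol in electronic energy between the reactant and the product, each at its lowest located minimum at PBE0-D3(BJ)/def2-SVP//B3LYP-D3(BJ)/def2-SVP in the gas phase. Going from B3LYP-D3(BJ)/def2-SVP to PBE0-D3(BJ)/def2-SVP//B3LYP-D3(BJ)/def2-SVP, in electronic energy in the gas phase, raises the barrier, counted from the reactant at its lowest located minimum, by 3.3 kcal/mol.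

The last level brings a functional and a basis set of its own. On the board goes a barrier that comes to 23.4 kcal/mol in electronic energy above the reactant at its lowest located minimum at ωB97X-D/6-311+G(d,p)//B3LYP-D3(BJ)/def2-SVP in the gas phase. With it we note a reaction energy that comes to -34.9 kcal/mol in electronic energy between the reactant and the product, each at its lowest located minimum at ωB97X-D/6-311+G(d,p)//B3LYP-D3(BJ)/def2-SVP in the gas phase. Going from B3LYP-D3(BJ)/def2-SVP to ωB97X-D/6-311+G(d,p)//B3LYP-D3(BJ)/def2-SVP, in electronic energy in the gas phase, raises the barrier, counted from the reactant at its lowest located minimum, by 4.1 kcal/mol.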